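On seeing the structures, the forecaster thought of a shift of the iminomethyl group from the saturated carbon to the central ketene carbon. The drawn structures set the frame. The reactant is `[H]/N=[CH:3]/[CH:8](C)[CH:6]=[C:2]=O` and the product is `[H]/N=[CH:3]/[C:2](=O)/[CH:6]=[CH:8]/C`. In the reactant C3, the imine carbon, is bonded to C8, which bears a methyl group and is bonded to C6; C6 is doubly bonded to C2, and C2 is doubly bonded to oxygen. In the product C3 is bonded to C2. Between the two pictures C3-C8 breaks and C2-C3 forms. C2-C6 drops to a single bond, and C6-C8 rises to a double bond. The reacting atoms C2, C3, C6 and C8 make up a ring of four atoms at the saddle point.

The forecaster reasoned that bond breaking and bond making would belong to one event, with the ketene pi system relaying the electrons. It reasoned that the central ketene carbon would accept the migrating carbon in its own plane, so that the orbital penalty of an ordinary shift of this kind across an alkene would be avoided. The forecaster thought that the imine carbon could carry some negative character during the migration. It thought that the methyl group would support whatever positive or radical character developed on its carbon. The forecaster argued that the tight cyclic arrangement should nonetheless cost energy, and its guessed barrier was built on these considerations. For the geometry, the forecaster expected two long partial bonds of like length, and it expected the breaking bond to be the slightly shorter of the two because it would retain more bonding. The forecaster judged that the pi reorganisation would be coupled to the migration, so it guessed a central transition state.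

The geometry comes before the energies. At the saddle point the calculation gives 2.14 Å for C3-C8 and 1.95 Å for C2-C3 at the transition state. The guess that the breaking bond would be the shorter of the two does not hold. On what the next quantities mean: bond orders are Wiberg bond orders in the IAO basis and charges are IAO charges, at B3LYP-D3(BJ)/def2-SVP on the data set's geometries. For the two bonds of the migrating carbon the calculation gives a bond order of 0.41 for C3-C8 at the transition state and a bond order of 0.44 for C2-C3. For the carbon skeleton beneath them it gives a bond order of 1.46 for C2-C6 and a bond order of 1.25 for C6-C8. On each bond's share of its change: C3-C8 has made 59% of its change in bond order, and C2-C3 has made 46% of its change in bond order. On their mean: the two forming and breaking bonds have made 52% of their change in bond order on average. The charges that the calculation gives are -0.07 e on C3, 0.37 e on C2 and 0.01 e on C8.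

The question of height needs a convention: barriers are counted from the reactant as the data set optimised it on its own; unless something else is named they are given in electronic energy, in the gas phase, at B3LYP-D3/TZVP. Bond orders and charges are ours, at B3LYP-D3(BJ)/def2-SVP on the geometries of the RGD1 data set; the energies are that set's own, at B3LYP-D3/TZVP; the set assigned the saddle point to this reaction with a trained classifier, and it reports no path followed from it at a DFT level. The data set lists this step in the opposite direction: the side told here as the reactant is the one that it lists as the product, and the barrier told here is counted from the data set's own energies of the saddle point and of that side. For the step as told here the calculation gives a barrier in electronic energy at B3LYP-D3/TZVP in the gas phase (above the reactant as the data set optimised it on its own) that comes to 71.7 kcal/mol. Between the two sides it gives a reaction energy of -6.1 kcal/mol in electronic energy at B3LYP-D3/TZVP in the gas phase (between the molecules of the two sides, each as the data set optimised it on its own). For the way back it gives a reverse barrier of 77.8 kcal/mol in electronic energy at B3LYP-D3/TZVP in the gas phase (above the product as the data set optimised it on its own).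

What remains is the comparison, item by item. On the breaking bond: the blind forecast of 2.15 Å for C3-C8 at the transition state came out 0.01 Å too long, which counts as a hit. On the forming bond: the forecast of 2.20 Å for C2-C3 came out 0.25 Å too long. On the position of the saddle point: the blind forecast that the transition state would be central holds: the transition state is central. On the height: the blind forecast of 31.0 kcal/mol for the barrier in electronic energy at B3LYP-D3/TZVP in the gas phase (above the reactant as the data set optimised it on its own) came out 40.7 kcal/mol too low.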